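On seeing the structures, the forecaster thought of a single bond laid across an alkene. The reactants are `C#CC(N)=O` and `C=CC`, and the product is `C#CCC(C)C(N)=O`. With labels the step reads `C#[C:5][C:2](N)=O.C[CH:4]=[CH2:3]>>C#[C:5][CH2:3][CH:4](C)[C:2](N)=O`. C2 is the amide carbonyl carbon, C5 the alkyne carbon bonded to it, C3 the methylene end of the alkene, and C4 the alkene carbon that bears the methyl group. C4-C2 forms, C3-C5 forms, C2-C5 breaks, and C4-C3 drops to a single bond. At the transition state the reacting atoms form a ring of four atoms.

How high would the barrier be? The forecaster reasoned that a strong single bond has to be cleaved with no catalyst at hand. It reasoned that the four-centre array has unfavourable orbital symmetry, so the barrier should be very high. The forecaster thought that the alkynyl carbon could bridge through its pi system, and that the acyl carbon could accept density from the alkene. These helps were expected to take something off the barrier. The forecaster judged that donation from the amide nitrogen would weaken the acceptor.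

What would the ring look like? The forecaster expected C2-C5 to be stretched substantially from its reactant length. It reasoned that the methyl-bearing carbon is the less accessible one, so the C4-C2 contact should be the long one. The forecaster judged that an old bond clearly stretched and new bonds short of their final lengths would make the transition state central.

The saddle point and the energies are the RGD1 data set's: electronic energies at B3LYP-D3/TZVP in the gas phase, each side as the set optimised it, each molecule on its own. The set assigned the saddle point to this reaction with a trained classifier and reports no path followed from it at a DFT level. Bond orders (Wiberg, IAO basis) and IAO charges are ours, at B3LYP-D3(BJ)/def2-SVP on the set's geometries.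

How long is the new bond at the carbonyl carbon? The optimised saddle point has a C4-C2 distance of 1.73 Å at the transition state. For this contact, the forecast of 2.20 Å for C4-C2 was 0.47 Å too long.

What of the other new bond? Set side by side, C4-C2 at the transition state, 1.73 Å, is shorter than C3-C5, 1.97 Å. The forecast that the C4-C2 contact would be the long one does not hold.

How stretched is the bond that breaks? The same geometry shows a C2-C5 distance of 1.62 Å at the transition state. The forecast of 2.00 Å for C2-C5 was 0.38 Å too long.

How do the bond orders divide the change? On the new bond to the carbonyl carbon, C4-C2 stands at 70% of its change in bond order. For the remaining two, C3-C5 stands at 37% of its change in bond order, and C2-C5 stands at 25% of its change in bond order. The alkene bond has a bond order of 1.17 for C4-C3. Over the ring, on average the three forming and breaking bonds stand at 44% of their change in bond order. On where that places the saddle point, the blind forecast that the transition state would be central holds: the saddle point is central.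

What do the energies say? The step has a -27.3 kcal/mol reaction energy. The way back meets a reverse barrier of 103.2 kcal/mol above the product. In the forward direction the calculation finds a barrier above the separate reactants that comes to 75.9 kcal/mol. Against that figure, the blind forecast of 88.0 kcal/mol for the barrier was 12.1 kcal/mol too high.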